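Look at the ring with me, and begin where the forecaster began. The forecaster thought at once of a five-membered ring coming apart across two bonds into two fragments. The forecaster reasoned that such a splitting should cost a great deal of energy, and it reasoned that the transition state should therefore look like the separated fragments. That is the whole basis of its guess on the position of the saddle point.

Before we go on, read the structures yourself. The starting material is `O=[C:8]1[NH:2][CH:9]=[N:3][CH2:6]1`. Which atoms make up the ring? C8, N2, C9, N3 and C6, with an oxygen on C8. The products are `[N+:3](=[CH-:9])=[CH2:6]` and `O=[C:8]=[NH:2]`. To get there, C9-N2 breaks and C8-C6 breaks. C8 and N2 leave in one fragment, while C9, N3 and C6 stay in the other.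

How did the forecaster get to a barrier? The forecaster argued that N2 should give up its bond to C9 at a reduced cost, since it pictured N2 as already tied in with the carbonyl group. The forecaster held that the three-atom fragment would be a poor one to release. It reasoned that the barrier should sit only somewhat above the energy of the products, and it guessed a number on that footing.

And the two lengths? The forecaster expected both breaking bonds to be stretched at the saddle point, though unequally. The forecaster judged C8-C6 to be the weaker link, and it expected that bond to be the further along. The forecaster thought that C9-N2 would hold on until late, so it guessed the shorter distance for that bond.

Now to what the calculation gives, geometry to begin with. In the ring you find C9-N2 at 1.39 Å at the reactant end of the path and C8-C6 at 1.53 Å. The saddle point shows C9-N2 at 2.98 Å and C8-C6 at 1.96 Å at the transition state. How far has each bond gone? A word on conventions is needed here: charges are IAO charges and bond orders are Wiberg bond orders in the IAO basis, at B3LYP-D3(BJ)/def2-SVP. On that footing the calculation gives a bond order of 0.04 for C9-N2 at the transition state and a bond order of 0.43 for C8-C6. Expressed as progress, C9-N2 has made 100% of its change in bond order, whereas C8-C6 has made 54% of its change in bond order. So the forecaster's guess that C8-C6 would be the further along does not hold. As for the sequence, along the path C9-N2 changes before C8-C6. What about the shape of the path as a whole? According to the calculation, the path runs in two stages through a single transition state, with no minimum between them. The bonds that stay are worth a glance too: the calculation finds a bond order of 1.75 for C8-N2 at the transition state and a bond order of 1.22 for C6-N3. Where does the charge go? The calculation puts -0.33 e on N2 at the reactant end of the path and -0.60 e on N2 at the transition state.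

Now the energies, and you need to know how they are counted: unless something else is named, an energy here is an electronic energy at M06-2X/def2-TZVP on geometries from B3LYP-D3(BJ)/def2-SVP in the gas phase, and a barrier is counted from the minimum at the reactant end of the path. How high is the climb? The calculation gives a barrier of 81.7 kcal/mol in electronic energy above the minimum at the reactant end of the path at M06-2X/def2-TZVP//B3LYP-D3(BJ)/def2-SVP in the gas phase. What lies at the other end? It gives a reaction energy of 59.4 kcal/mol in electronic energy between the minima at the two ends of the path at M06-2X/def2-TZVP//B3LYP-D3(BJ)/def2-SVP in the gas phase. Does the choice of functional matter to the barrier? The calculation shows that on this one geometry the barrier in electronic energy above the minimum at the reactant end of the path in the gas phase comes to 81.8 kcal/mol at B3LYP-D3(BJ)/def2-SVP, 85.5 kcal/mol at ωB97M-V/def2-TZVP and 81.7 kcal/mol at M06-2X/def2-TZVP.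

That leaves the guesses, taken one at a time. On the height of the climb, the blind forecast of 55.0 kcal/mol for the barrier in electronic energy above the minimum at the reactant end of the path at M06-2X/def2-TZVP//B3LYP-D3(BJ)/def2-SVP in the gas phase came out 26.7 kcal/mol too low. On the bond between the ring nitrogen and its carbon neighbour, the blind forecast of 1.95 Å for C9-N2 at the transition state came out 1.03 Å too short. On the carbon-carbon bond, the forecast of 2.20 Å for C8-C6 came out 0.24 Å too long. On where the saddle point lies along the path, the blind forecast that the transition state would be late holds: the saddle point is late.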